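The alkene `[CH2:9]=[CH:1]C` carries a methyl group on C1, while C9 is its bare methylene end. In the other reactant, `[NH2:3]/[CH:2]=[N:6]\O`, C2 bears the amino nitrogen N3 and is double-bonded to N6, and N6 carries a hydroxyl group. H3 sits on N3. The step as drawn is `C[CH:1]=[CH2:9].O/[N:6]=[CH:2]\[NH2:3]>>[H]/[N:3]=[CH:2]\[N:6](O)[CH:1](C)[CH3:9]`.

Read from the drawing, C9-H3 forms, C1-N6 forms and N3-H3 breaks. C2-N3 rises to a double bond, N6-C2 drops to a single bond, and C1-C9 drops to a single bond. At the transition state the reacting atoms form a ring of six atoms: H3, N3, C2, N6, C1 and C9.

What should such a step cost? The forecaster reasoned that an unactivated alkene would be a poor partner for this addition. It expected that holding H3 between N3 and C9 with N6 reaching C1 would be costly at the saddle point. On the sequence, the forecaster argued that H3 would have to leave N3 before C9 could catch it, so N3-H3 should change before C9-H3. The forecaster reasoned that the gain from the two new sigma bonds would be offset by the heavy reorganisation. The transition state should therefore be central, and the path should run in a single stage with no intermediate plateau.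

Now to the calculation. For all of it, what follows is electronic energy at B3LYP-D3(BJ)/def2-SVP in the gas phase wherever nothing else is named, with each barrier counted from the complex of the two partners. The bond orders are of Wiberg's kind, in the IAO basis.

The atoms to watch are H3, N3 and C9, and the pair C1 and N6. 26% into the stretch of the path in which the bonds change, the electronic energy at B3LYP-D3(BJ)/def2-SVP in the gas phase stands at 40.7 kcal/mol above the complex of the two partners; C9-H3 is 1.41 Å long (bond order 0.40), C1-N6 is 2.36 Å long (0.21), N3-H3 is 1.34 Å long (0.47).

Where does the transition state lie? The transition state comes at 30% of the stretch of the path in which the bonds change. The blind forecast that the transition state would be central holds: judged by how far the bond changes have come, the transition state is central.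

How high is the barrier? The calculation gives a barrier in electronic energy above the complex of the two partners at B3LYP-D3(BJ)/def2-SVP in the gas phase that comes to 42.3 kcal/mol. Beside it stands a barrier in electronic energy above the complex of the two partners at ωB97M-V/def2-TZVP//B3LYP-D3(BJ)/def2-SVP in the gas phase that comes to 48.1 kcal/mol. The blind forecast of 38.0 kcal/mol for the barrier in electronic energy above the complex of the two partners at B3LYP-D3(BJ)/def2-SVP in the gas phase was 4.3 kcal/mol too low.

Do the bonds change together or one after the other? C9-H3 is further along than C1-N6 at the transition state, and at the transition state, C1-N6 is less advanced than N3-H3. N3-H3 reaches half of its change at 26% of the stretch of the path in which the bonds change, and C9-H3 reaches half of its change at 28% of that stretch. On the two bonds to H3, the blind forecast that N3-H3 would change before C9-H3 along the path stays open: the calculation does not settle it. The forecast that the path would run in one stage holds: the path has a single stage.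

The bonds to look at again are C1-N6, N3-H3 and C9-H3. 49% into the stretch of the path in which the bonds change, the electronic energy at B3LYP-D3(BJ)/def2-SVP in the gas phase stands at 37.4 kcal/mol above the complex of the two partners; C9-H3 is 1.13 Å long (bond order 0.80), C1-N6 is 2.20 Å long (0.51), N3-H3 is 1.75 Å long (0.11).

The point at 49% of that stretch is not the path's end: its energy stands 47.4 kcal/mol above the minimum at the product end of the path. The whole step carries a -10.0 kcal/mol reaction energy in electronic energy between the minima at the two ends of the path at B3LYP-D3(BJ)/def2-SVP in the gas phase.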